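`C[C:9](C)([CH2:6][CH:3]=[CH2:8])[CH:4]=[CH2:5]`

Student: When somebody quotes the barrier of this rearrangement, which number do they mean?

Tutor: Look at the ring of atoms in which the bonds change. It has six members: C9, C4, C5, C8, C3 and C6. The reactant `C[C:9](C)([CH2:6][CH:3]=[CH2:8])[CH:4]=[CH2:5]` carries two methyl groups on C9, and C9 is joined to the vinyl group through C4 and to the allyl group through C6. On the way to `C[C:9](C)=[CH:4][CH2:5][CH2:8][CH:3]=[CH2:6]` the C8-C5 bond forms and the C6-C9 bond breaks. C3-C6 rises to a double bond and so does C9-C4, while C8-C3 drops to a single bond and C4-C5 drops to a single bond. The transition state has the chair shape. How high does this one saddle point stand, and how does the answer depend on the way of counting?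

A convention comes before any value: energies are given in electronic energy at ωB97M-V/def2-TZVP//B3LYP-D3(BJ)/def2-SVP in the gas phase, unless something else is named, and a barrier is counted from the reactant at its lowest located minimum. Under that convention the calculation gives a barrier of 38.2 kcal/mol in electronic energy above the reactant at its lowest located minimum at ωB97M-V/def2-TZVP//B3LYP-D3(BJ)/def2-SVP in the gas phase.

Now change the kind of energy. With the vibrations at rest included, going from electronic energy to electronic energy with zero-point energy moves the barrier, counted from the reactant at its lowest located minimum, by 0.8 kcal/mol, which counts as about the same. With the thermal terms, going from electronic energy to enthalpy lowers the barrier, counted from the reactant at its lowest located minimum, by 1.4 kcal/mol. For the next kind, going from electronic energy to free energy (harmonic, 1 atm) moves the barrier, counted from the reactant at its lowest located minimum, by 0.4 kcal/mol, which counts as about the same. What does the treatment of the soft vibrations do? The calculation gives a barrier of 38.2 kcal/mol in free energy (low modes after Grimme, 1 atm) above the reactant at its lowest located minimum at ωB97M-V/def2-TZVP//B3LYP-D3(BJ)/def2-SVP in the gas phase. The standard state of a free energy for dissolved species is a fixed reference concentration of each species, in place of the reference pressure used for a gas. With that reference the calculation gives a barrier of 38.6 kcal/mol in free energy (harmonic, 1 M) above the reactant at its lowest located minimum at ωB97M-V/def2-TZVP//B3LYP-D3(BJ)/def2-SVP in the gas phase.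

Next keep the geometry and change the level: on this one geometry the barrier in electronic energy above the reactant at its lowest located minimum in the gas phase comes to 31.2 kcal/mol at B3LYP-D3(BJ)/def2-SVP, 32.8 kcal/mol at PBE0-D3(BJ)/def2-SVP, 32.5 kcal/mol at PBE0-D3(BJ)/def2-TZVP, 38.3 kcal/mol at ωB97M-V/def2-SVP and 38.2 kcal/mol at ωB97M-V/def2-TZVP. Against the geometry's own level, going from B3LYP-D3(BJ)/def2-SVP to PBE0-D3(BJ)/def2-SVP//B3LYP-D3(BJ)/def2-SVP, in electronic energy in the gas phase, raises the barrier by 1.6 kcal/mol. With the same functional and the other basis, going from B3LYP-D3(BJ)/def2-SVP to PBE0-D3(BJ)/def2-TZVP//B3LYP-D3(BJ)/def2-SVP, in electronic energy in the gas phase, raises the barrier by 1.3 kcal/mol. For the third functional, going from B3LYP-D3(BJ)/def2-SVP to ωB97M-V/def2-SVP//B3LYP-D3(BJ)/def2-SVP, in electronic energy in the gas phase, raises the barrier by 7.1 kcal/mol.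

What remains is the medium. For the first continuum, going from the gas phase to the SMD (solvation model based on density) continuum model of toluene at B3LYP-D3(BJ)/def2-SVP, in electronic energy, moves the barrier by 0.4 kcal/mol, which counts as about the same. For the second, going from the gas phase to the SMD (solvation model based on density) continuum model of acetonitrile at B3LYP-D3(BJ)/def2-SVP, in electronic energy, moves the barrier by 0.5 kcal/mol, which counts as about the same.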